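On seeing `[H]/N=[C:2](\[C:7](C)=[CH2:6])[C:8](C)(C)[NH2:4]` set beside its two fragments `C[C:7]([CH3:6])=[C:2]=N` and `C[C:8](C)=[NH:4]`, the forecaster thought of a retro-ene fragmentation running through a cyclic array of atoms. As drawn, H4 leaves the amino nitrogen N4 and ends on the terminal methylene carbon C6. The N4-H4 bond breaks, the C6-H4 bond forms, and the C8-C2 bond breaks. The reacting atoms H4, N4, C8, C2, C7 and C6 make up a ring of six atoms.

The forecaster reasoned that the two methyl groups on C8 would stabilise the carbon-nitrogen double bond growing there. It reasoned that this support should ease the cleavage of the central carbon-carbon bond. The forecaster judged the cumulated fragment to be reasonably stabilised, and it thought that the methyl group on C7 would help as well. Against this, the forecaster argued that an amine nitrogen should be a poorer source of hydrogen than a hydroxyl group would be. From these considerations it expected a barrier of the kind it thought typical of fragmentations of this type. For the geometry, the forecaster pictured a carbon-carbon separation already elongated. The hydrogen was expected to lie roughly midway between nitrogen and carbon, and it was expected to be stretched away from nitrogen. The forecaster concluded that the transition state would be central.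

The geometry of the optimised saddle point can be taken bond by bond, beginning with the hydrogen that migrates. The amine bond starts with N4-H4 measuring 1.02 Å at the reactant end of the path, and the calculation locates N4-H4 measuring 1.21 Å at the transition state. The forecast of 1.30 Å for N4-H4 is 0.09 Å longer than the calculated value and counts as a hit. The receiving end of the transfer shows C6-H4 measuring 1.49 Å, to be set beside C6-H4 measuring 1.10 Å at the product end of the path.

The bond between the quaternary carbon and the imine carbon comes next. The optimised structures have C8-C2 measuring 1.54 Å at the reactant end of the path and C8-C2 measuring 2.42 Å at the transition state. On this distance, the forecast of 2.15 Å for C8-C2 is 0.27 Å shorter than the calculated value.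

How far each bond has changed is a separate question from its length, and here charges are IAO charges and bond orders are Wiberg bond orders in the IAO basis, at B3LYP-D3(BJ)/def2-SVP. In these terms, C8-C2 has covered 75% of the way to its product bond order at the transition state, whereas N4-H4 has covered 40% of the way to its product bond order. For the new bond to carbon, C6-H4 has covered 37% of the way to its product bond order. Two further bonds of the ring show a C8-N4 bond order of 1.46 and a C7-C2 bond order of 1.47. Over the set, on average the three forming and breaking bonds stand at 50% of their change in bond order. As to where the saddle point lies between the two ends, the blind forecast that the transition state would be central holds: the transition state is central.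

What remains is the energy; energies are given in electronic energy at ωB97M-V/def2-TZVP//B3LYP-D3(BJ)/def2-SVP in the gas phase, unless something else is named, and a barrier is counted from the minimum at the reactant end of the path. The fragmentation carries a 16.7 kcal/mol reaction energy in electronic energy between the minima at the two ends of the path at ωB97M-V/def2-TZVP//B3LYP-D3(BJ)/def2-SVP in the gas phase. The climb to the six-membered saddle point comes out as a barrier of 60.4 kcal/mol in electronic energy above the minimum at the reactant end of the path at ωB97M-V/def2-TZVP//B3LYP-D3(BJ)/def2-SVP in the gas phase. For this quantity, the blind forecast of 36.0 kcal/mol for the barrier in electronic energy above the minimum at the reactant end of the path at ωB97M-V/def2-TZVP//B3LYP-D3(BJ)/def2-SVP in the gas phase lies 24.4 kcal/mol under the calculated value.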